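The alkene `[CH2:5]=[CH:1]C(OC)OC` carries a dimethoxymethyl group on C1 and only hydrogen on C5, and the alkene `[CH2:5]=[CH:1]C(C)(C)C` carries a tert-butyl group on C1 and the same bare C5. The carbon attached to C1 bears two methoxy groups in the first alkene and three methyl groups in the second. Each alkene meets nitrous oxide, `[N-]=[N+]=O`: the dimethoxymethyl member is drawn as `[N-:8]=[N+:7]=[O:3].COC(OC)[CH:1]=[CH2:5]>>COC(OC)[C@@H:1]1[N:8]=[N:7][O:3][CH2:5]1`, and the tert-butyl member as `[N-:8]=[N+:7]=[O:3].CC(C)(C)[CH:1]=[CH2:5]>>CC(C)(C)[C@H:1]1[N:8]=[N:7][O:3][CH2:5]1`. In both, N8-C1 forms at the substituted carbon and O3-C5 forms at the methylene end, so a five-membered ring closes. C5-C1 drops to a single bond, and O3-N7 drops to a single bond. The one change sits directly on C1, an atom that gains a bond, while O3, N7, N8 and C5 are the same in both members.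

The forecaster reasoned that nitrous oxide would act as a feeble and electron-poor dipole. It expected donation from the alkene pi orbital into the empty orbital of the dipole to decide the barrier. A group that feeds the alkene should ease the addition, and a group that drains it should hinder the addition. The forecaster thought that the tert-butyl group would donate weakly into the alkene. It reasoned that the two oxygens of the dimethoxymethyl group would pull density out of the alkene and would add lone-pair repulsion toward the incoming dipole. The forecaster judged that the sizes of the two groups would roughly cancel, and that the electronic difference would decide. The forecaster concluded that the tert-butyl member would have the lower barrier and that a gap would separate it from the dimethoxymethyl member.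

Unless something else is named, an energy here is an electronic energy at ωB97M-V/def2-TZVP on geometries from B3LYP-D3(BJ)/def2-SVP in the gas phase and a barrier is counted from the separated molecules. On the order of the two members, the blind forecast that the tert-butyl member would have the lower barrier does not hold: the barrier in electronic energy above the separated molecules at ωB97M-V/def2-TZVP//B3LYP-D3(BJ)/def2-SVP in the gas phase for the dimethoxymethyl member, 27.6 kcal/mol, is lower than that for the tert-butyl member, 29.1 kcal/mol. The blind forecast of 1.5 kcal/mol for the gap by which the tert-butyl member would lie below the other, both barriers taken in electronic energy above the separated molecules at ωB97M-V/def2-TZVP//B3LYP-D3(BJ)/def2-SVP in the gas phase, came out 3.0 kcal/mol too large. From one member to the other, the barrier in electronic energy above the separated molecules at ωB97M-V/def2-TZVP//B3LYP-D3(BJ)/def2-SVP in the gas phase of the dimethoxymethyl member lies 1.5 kcal/mol below that of the tert-butyl member.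

The transition states come next, and in each of them the reacting atoms form a ring of five atoms. The inspection begins at N8-C1, which forms at the carbon bearing the changed group, and then goes to O3-C5 at the methylene end. By bond order is meant the Wiberg bond order in the IAO basis, at B3LYP-D3(BJ)/def2-SVP. The two members are about the same in the O3-C5 distance, the N8-C1 distance, the mean share of their change in bond order that the two forming bonds have made and the synchronicity, all at the transition state. As for the position on the path, the transition state is central in both members. The step ends at the rings `COC(OC)[C@H]1CON=N1` and `CC(C)(C)[C@@H]1CON=N1`, and the reaction energy in electronic energy between the separate, relaxed molecules of the two sides at ωB97M-V/def2-TZVP//B3LYP-D3(BJ)/def2-SVP in the gas phase for the tert-butyl member, -13.3 kcal/mol, and that for the dimethoxymethyl member, -13.0 kcal/mol, are about the same. For comparison, the barrier in electronic energy above the separated molecules at B3LYP-D3(BJ)/def2-SVP in the gas phase for the tert-butyl member, 23.6 kcal/mol, is higher than that for the dimethoxymethyl member, 22.4 kcal/mol.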